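Notes to self. The forecaster saw the structures, the bonds that change, the level, the medium and the question; it saw no number from the calculation. Here is what it had to work with: `c1coc(/[CH:7]=[CH:9]/[CH:5]=[CH2:8])c1.C=CC(=O)[CH:6]=[CH2:2]>>C=CC(=O)[C@H:6]1[C@@H:7](c2ccco2)[CH:9]=[CH:5][CH2:8][CH2:2]1`.

The step drawn here, read from left to right, is a Diels-Alder reaction.

Partner A is `[CH2:8]=[CH:5]/[CH:9]=[CH:7]/c1ccco1`, which bears C5, C7, C8 and C9, and partner B is `C=CC(=O)[CH:6]=[CH2:2]`, which bears C2 and C6. In partner A the chain runs C7, C9, C5, C8, with the furan ring on C7 and a methylene end at C8. In partner B, C6 carries the carbonyl and C2 is a methylene end. The second vinyl arm on the carbonyl stays as drawn. Two bonds form, C8-C2 and C7-C6, and a six-membered ring closes through C7, C9, C5, C8, C2 and C6. C9-C7 and C8-C5 drop to single bonds, C2-C6 drops to a single bond, and C5-C9 rises to a double bond.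

The forecaster reasoned that the ketone would accept and the furan ring would donate through conjugation. A small gap between the filled orbital of the diene and the empty orbital of the dienophile should then keep the barrier in check. Conjugation on both sides should also steady the transition state. The forecaster reasoned that C8 would carry the larger coefficient of the filled orbital since it sat remote from the furan ring. C2 should likewise carry the larger coefficient of the empty orbital since it sat remote from the carbonyl. The forecaster concluded that C8-C2 would be the shorter distance at the transition state. With smaller coefficients on C7 and C6, that other distance should stay longer. The forecaster expected both forming bonds to be still extended, and it judged that the saddle point would lie early.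

Now the calculation. It locates a saddle point with a single imaginary frequency of 454i cm-1. The optimised structure has C8-C2 measuring 2.01 Å at the transition state; the forecast of 2.12 Å for C8-C2 is 0.11 Å longer than the calculated value and counts as a hit. Across the ring the same structure shows C7-C6 measuring 2.74 Å, and the forecast of 2.45 Å for C7-C6 is 0.29 Å shorter than the calculated value. For scale, the new ring has C8-C2 measuring 1.54 Å at the product end of the path and C7-C6 measuring 1.58 Å.

Next the bonds themselves: by bond order is meant the Wiberg bond order in the IAO basis, by charge the IAO charge, at B3LYP-D3(BJ)/def2-SVP. The saddle point carries C8-C2 with a bond order of 0.50 at the transition state and C7-C6 with a bond order of 0.15. In terms of progress, C8-C2 has made 49% of its change in bond order, and C7-C6 has made 15% of its change in bond order. The two forming bonds have made 32% of their change in bond order on average. As for where the saddle point sits, the blind forecast that the transition state would be early holds: the saddle point is early. The path runs in two stages through a single transition state, with no minimum between them.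

Now the energies: unless the sentence names something else, read every energy as electronic energy at ωB97M-V/def2-TZVP on geometries from B3LYP-D3(BJ)/def2-SVP in the gas phase and every barrier as measured from the separated molecules. Start with what the partners pay: the electronic distortion energy of partner A at B3LYP-D3(BJ)/def2-SVP in the gas phase, 15.4 kcal/mol, is larger than that of partner B, 9.9 kcal/mol. Opposite that stands an electronic interaction energy of -20.4 kcal/mol between the two distorted partners at the transition state at B3LYP-D3(BJ)/def2-SVP in the gas phase. The step as a whole carries a reaction energy of -42.3 kcal/mol at ωB97M-V/def2-TZVP//B3LYP-D3(BJ)/def2-SVP in the gas phase, in electronic energy, between the separate, relaxed molecules of the two sides. Then the barrier itself. Keeping the structures of the saddle point and of the minima on both sides as B3LYP-D3(BJ)/def2-SVP gave them, the barrier in electronic energy above the separated molecules in the gas phase is 5.0 kcal/mol at B3LYP-D3(BJ)/def2-SVP, 4.7 kcal/mol at B3LYP-D3(BJ)/6-31G(d), 9.0 kcal/mol at B3LYP-D3(BJ)/def2-TZVP, 13.0 kcal/mol at ωB97X-D/def2-TZVP and 12.8 kcal/mol at ωB97M-V/def2-TZVP. The blind forecast of 16.0 kcal/mol for the barrier in electronic energy above the separated molecules at ωB97M-V/def2-TZVP//B3LYP-D3(BJ)/def2-SVP in the gas phase lies 3.2 kcal/mol over the calculated value.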